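What barrier does this step have in two kinds of calculation, and what does that say for a next step of its kind?

As drawn in `C[C:4](C)=[N+:6]=[CH-:7].C[CH2:1]C>>C[C:4](C)([N:6]=[CH2:7])[CH:1](C)C`, two methyl groups sit on C4, which stands by a double bond to N6, and N6 bears a formal positive charge. A second double bond joins N6 to C7, which bears a formal negative charge and one hydrogen. In propane, two methyl groups sit on C1, which carries H1 and one further hydrogen.

A carbon-carbon bond forms, a carbon-hydrogen bond forms, a carbon-hydrogen bond breaks and a carbon-nitrogen double bond becomes a single bond: this pattern the step shares with the other members of its class, steps that start from two molecules, all from a public data set, all recomputed alike. Of a structure only the changing bonds, and which of them have an atom in common, decide on membership; 9 non-hydrogen atoms is the largest member's size.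

The two molecules react at C1 and H1 of propane and at both ends of the chain of C4, N6 and C7. C1-H1 breaks, and H1 ends on C7 in the new bond C7-H1. C4-C1 is the new bond between the two carbon skeletons. C4-N6 drops to a single bond. The product `[CH2:7]=[N:6][C:4](C)(C)[CH:1](C)C` carries no formal charge: C4 now bears C1, N6 and two methyl groups, C1 bears C4, two methyl groups and one hydrogen, and C7 is a methylene end on N6.

Geometries from B3LYP-D3(BJ)/def2-SVP; on them electronic energies in the gas phase, barriers from the separated molecules. This step's barrier is 44.9 kcal/mol at B3LYP/def2-SVP and 37.1 kcal/mol at B3LYP-D3(BJ)/def2-SVP: it moves by -7.8 kcal/mol. Over 54 steps of the class, computed alike, that change has a median of -5.5 kcal/mol; its middle eight tenths run from -7.0 kcal/mol to -4.3 kcal/mol: this step lies under the lower end of that span. With the median of the class added, the barrier at B3LYP/def2-SVP met the one at B3LYP-D3(BJ)/def2-SVP within 1.5 kcal/mol in eight of ten or more of the counted steps; the same sum and allowance serve for a next step computed alike. 7.8 kcal/mol is this step's miss with nothing added, 2.3 kcal/mol its miss with the median added (44.9 kcal/mol gives 39.4 kcal/mol, against 37.1 kcal/mol at B3LYP-D3(BJ)/def2-SVP); the second is outside the allowance. This step belongs to the 54 steps counted.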